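A: Start with the groups in `O=[N+]([O-])c1cccc([C:1]#[N+:5][N-:6][C:3](c2ccccc2)=[O:9])c1>>O=[N+]([O-])c1cccc(-[c:1]2[o:9][c:3](-c3ccccc3)[n:6][n:5]2)c1`. C1 carries a phenyl ring with a nitro group meta to it, C3 carries a plain phenyl ring, and O9 is the carbonyl oxygen on C3. The chain runs C1, N5, N6, C3, O9, with a formal plus on N5 and a formal minus on N6.

B: As drawn, from left to right, this step is a ring closure of an N-acyl nitrile imine to a 1,3,4-oxadiazole.

A: As drawn, one new bond forms, C1-O9, and no atom leaves. The product holds a five-membered ring. In the drawing, C1-N5 drops to a double bond, C3-O9 drops to a single bond, and N6-C3 rises to a double bond.

B: So the two chain ends have to meet. What separates them at the saddle point?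

A: The optimised structure has a C1-O9 distance of 2.30 Å at the transition state, against a C1-O9 distance of 1.36 Å at the product end of the path.

B: How far has the new bond come there?

A: The bond orders are of Wiberg's kind, in the IAO basis and the charges are IAO charges, at B3LYP-D3(BJ)/def2-SVP. The new bond appears as C1-O9 with a bond order of 0.21 at the transition state, and C1-O9 stands at 16% of its change in bond order.

B: And the bonds along the chain?

A: At that same point the calculation shows N6-C3 with a bond order of 1.19, C1-N5 with a bond order of 2.19 and C3-O9 with a bond order of 1.60.

B: Where does that place the saddle point between reactant and product?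

A: This is an early transition state.

B: Which way is charge moving between the two ends as they approach?

A: For the carbon end, the calculation has a charge of 0.09 e on C1 at the reactant end of the path and a charge of 0.18 e on C1 at the transition state. For the oxygen end, it has a charge of -0.48 e on O9 at the reactant end of the path and a charge of -0.47 e on O9 at the transition state.

B: How high is the climb to reach that point?

A: Barriers are counted from the reactant at its lowest located minimum; unless something else is named they are given in electronic energy, in the gas phase, at ωB97M-V/def2-TZVP//B3LYP-D3(BJ)/def2-SVP. The calculation gives a barrier of 4.8 kcal/mol in electronic energy above the reactant at its lowest located minimum at ωB97M-V/def2-TZVP//B3LYP-D3(BJ)/def2-SVP in the gas phase.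

B: And where does the step end, once the ring has closed?

A: It ends with a reaction energy of -42.9 kcal/mol in electronic energy between the separate, relaxed molecules of the two sides at ωB97M-V/def2-TZVP//B3LYP-D3(BJ)/def2-SVP in the gas phase.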